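`[NH:4]=[CH2:2].C/[N:7]=[NH+:8]/[O-:5]`

Let us start with the bonds, named by their atom labels. Two new bonds have to be made, N7-N4 and C2-O5. No bond of the two molecules is lost altogether. One partner is `[NH:4]=[CH2:2]`, with the double bond C2-N4, which drops to a single bond in the drawn product. The other partner is `C/[N:7]=[NH+:8]/[O-:5]`, a chain of three heavy atoms N7, N8 and O5, with a methyl group on N7, a formal positive charge on N8 and a formal negative charge on O5. In the drawing, N7-N8 drops to a single bond as well. Write the whole thing out and you have `[NH:4]=[CH2:2].C/[N:7]=[NH+:8]/[O-:5]>>C[N:7]1[NH:4][CH2:2][O:5][NH:8]1`.

What does the product look like? It is `C[N:7]1[NH:4][CH2:2][O:5][NH:8]1`, a ring of five atoms as drawn, in which the formal charges are gone. You can trace it yourself: N7 is joined to N4, N4 to C2, C2 to O5, O5 to N8, and N8 back to N7. The two ends of the three-atom chain each take one end of the imine.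

Now the questions, and I want you to keep them open while we walk. Do the two new bonds change together or one after the other? Where on the path does the transition state lie? How high is the barrier?

Two conventions come before any number. For the bonds, by bond order is meant the Wiberg bond order in the IAO basis. For the energies, what follows is electronic energy at B3LYP-D3(BJ)/def2-SVP in the gas phase wherever nothing else is named, with each barrier counted from the complex of the two partners.

We begin at the reactant end of the path. What is there to look at? Look at the two gaps, from N7 to N4 and from C2 to O5, and at the energy that goes with them. In the calculation, 1% into the stretch of the path in which the bonds change, the electronic energy at B3LYP-D3(BJ)/def2-SVP in the gas phase stands at 14.9 kcal/mol above the complex of the two partners; N7-N4 is 2.50 Å long (bond order 0.05), C2-O5 is 2.48 Å long (0.06).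

Keep your eye on the same two gaps as we go on, and set the two bond orders side by side at the next stop. Where is the top of the path? The calculation has an answer: the transition state lies at 63% of the stretch of the path in which the bonds change. So this is the point you want to see in full. There the five reacting atoms form a ring, and 63% into the stretch of the path in which the bonds change, the electronic energy at B3LYP-D3(BJ)/def2-SVP in the gas phase stands at 34.5 kcal/mol above the complex of the two partners; N7-N4 is 1.90 Å long (bond order 0.51), C2-O5 is 1.86 Å long (0.51).

You have the two bond orders in front of you now. Which of the new bonds has come further at that point? By the computed bond orders, at the transition state, C2-O5 and N7-N4 are about equally far along.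

How high is the top, then? For the geometry's own level, the climb comes out as a 34.5 kcal/mol barrier in electronic energy above the complex of the two partners at B3LYP-D3(BJ)/def2-SVP in the gas phase. Right beside it belongs the second level, which yields a 34.2 kcal/mol barrier in electronic energy above the complex of the two partners at ωB97M-V/def2-TZVP//B3LYP-D3(BJ)/def2-SVP in the gas phase.

One question is still open, the one about the sequence of the two new bonds over the whole way and not only at the top. Here the answer is this: along the path C2-O5 and N7-N4 change together.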